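Bonds to make and break, reading off `O=C1CC[N+:1](=[CH2:9])[N-:2]1.CO[C:3]#[C:7]C>>CO[C:3]1=[C:7](C)[N:2]2C(=O)CC[N:1]2[CH2:9]1`: C9-C3 and N2-C7 form, C9-N1 drops to a single bond, and C3-C7 goes from triple to double. As drawn, from left to right, this step is a 1,3-dipolar cycloaddition of an azomethine imine to an alkyne. The dipole partner, `O=C1CC[N+:1](=[CH2:9])[N-:2]1`, is a five-membered ring of N1, N2, a carbonyl carbon bonded to N2, and two methylene carbons. N1 carries the positive charge and, outside the ring, the methylene end C9 with its two hydrogens. N2 carries the negative charge. The alkyne, `CO[C:3]#[C:7]C`, has a methoxy group on C3 and a methyl group on C7, with no hydrogen on either alkyne carbon. Note for later: the methoxy carbon C3 ends up bonded to C9, and the methyl carbon C7 to N2. The product, `CO[C:3]1=[C:7](C)[N:2]2C(=O)CC[N:1]2[CH2:9]1`, has no formal charges left. It has two five-membered rings sharing N1 and N2, and the new ring runs N1, N2, C7, C3, C9. N2 now has three bonds to heavy atoms: N1, the carbonyl carbon and C7. Every barrier is taken from the separated molecules; all barriers rest on electronic energies from B3LYP-D3(BJ)/def2-SVP; nothing was optimised in a solvent model: the gas-phase geometries are kept, and the energy in such a model is computed on them as they are. The barrier of this step is 4.7 kcal/mol in the gas phase, 7.7 kcal/mol in a conductor-like polarizable continuum model of toluene, a shift of +3.0 kcal/mol with the change of medium. With 187 steps of this class counted, the shifts centre on a median of +1.7 kcal/mol, with eight of ten inside +1.0 kcal/mol to +3.0 kcal/mol; this step, itself counted, lies at the upper edge of that span. Should a further step of the class come up, the class's rule gives that step's barrier in the conductor-like model of toluene as the one in the gas phase plus 1.7 kcal/mol, plus or minus 1.3 kcal/mol, the farthest that the span runs from its median; the margin is on the shift alone, not on how true the continuum model is; with 1.3 kcal/mol of margin on 1.7 kcal/mol, eight cases of ten share the sign of the shift, while its size runs from +1.0 kcal/mol to +3.0 kcal/mol. This step's barrier by the rule is 4.7 kcal/mol plus 1.7 kcal/mol, which is 6.4 kcal/mol; in the conductor-like model of toluene the calculation finds 7.7 kcal/mol, a distance of 1.3 kcal/mol, inside the margin; the barrier in the gas phase, left as it is, lies 3.0 kcal/mol from the value computed in the conductor-like model of toluene.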